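Two groups flank the reacting atoms in the step `FC(F)(F)[C:2](=[NH:5])[O:9][CH2:7]/[CH:4]=[CH:6]/C1CC1>>FC(F)(F)[C:2]([NH:5][C@@H:6](C1CC1)[CH:4]=[CH2:7])=[O:9]`: a trifluoromethyl group on C2 and a cyclopropyl group on C6. The step drawn here, read from left to right, is a [3,3]-sigmatropic rearrangement of an allylic imidate to an amide (the Overman type).

In the reactant `[NH:5]=[C:2]([O:9][CH2:7]/[CH:4]=[CH:6]/C1CC1)C(F)(F)F`, C2 is the imidate carbon: it bears the trifluoromethyl group, a double bond to N5 and a single bond to O9. N5 carries one hydrogen. O9 links C2 to C7, a methylene carbon, and C7 is joined to C4. C4 and C6 are the two carbons of the alkene, each with one hydrogen, and the double bond is drawn trans, with C7 and the cyclopropyl group on opposite sides. The cyclopropyl group is a ring of three carbons, attached to C6 through one of them. This ring and the trifluoromethyl group appear unchanged on the product side.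

Six atoms take part: N5, C2, O9, C7, C4 and C6. The bond N5-C6 forms and the bond O9-C7 breaks. C2-O9 rises to a double bond and N5-C2 drops to a single bond. C7-C4 rises to a double bond and C4-C6 drops to a single bond. At the saddle point these reacting atoms form a ring of six atoms, in a chair shape.

The product `[CH2:7]=[CH:4][C@@H:6]([NH:5][C:2](=[O:9])C(F)(F)F)C1CC1` is an amide with C2 as its carbonyl carbon. Its nitrogen, N5, holds the new bond to C6. C6 is now a stereocentre, drawn as one configuration, and bears a hydrogen, the cyclopropyl group, N5 and a vinyl group whose terminal methylene is C7.

Gas phase, electronic energies, barriers from the reactant at its lowest located minimum; the geometries come from B3LYP-D3(BJ)/def2-SVP. This step's barrier reads 29.5 kcal/mol at B3LYP-D3(BJ)/def2-SVP and 34.8 kcal/mol at ωB97M-V/def2-TZVP, a move by +5.3 kcal/mol. In its class, 85 steps computed alike, the same change comes to +5.4 kcal/mol in the median and to between +4.3 kcal/mol and +6.4 kcal/mol in eight of ten: this step lies inside that span. Add the class's median to a barrier at B3LYP-D3(BJ)/def2-SVP: in eight of ten or more of these steps the sum lay within 1.1 kcal/mol of the barrier at ωB97M-V/def2-TZVP; on a next step of the class allow for as much. This step's own sum, 34.9 kcal/mol, misses its barrier at ωB97M-V/def2-TZVP by 0.1 kcal/mol: within the allowance.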